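On seeing `COC(/[CH:6]=[CH:3]/CCCCCC)=O.[CH:2]1C[CH:7]=[CH:1][CH:8]=1.FC(F)(F)c1cc(cc(c1)NC(=S)NC1CCCCC1)C(F)(F)F>>[C@@H:2]12C[C@H:7]([CH:1]=[CH:8]2)[C@H:6]([C@@H:3]1CCCCCC)C(OC)=O.c1c(cc(C(F)(F)F)cc1NC(=S)NC1CCCCC1)C(F)(F)F`, the forecaster reasoned that the ester group would polarise the alkene and make C3 the electrophilic end. As drawn, the step is a Diels-Alder reaction of an unsaturated carbonyl compound with a thiourea beside it. The forecaster saw the drawings, the bonds that change, the method and what was asked, but no number. C3 bears the hexyl chain and C6 bears the ester group. C2 and C7 are the ends of the diene in the cyclopentadiene ring. In the product, C3-C2 and C6-C7 are new single bonds, and C8 and C1 share the one double bond of the ring.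

Which carbon of the alkene would be the target? The forecaster reasoned that the diene should attack C3 first. The forecaster expected C3-C2 to be clearly the shorter of the two new bonds at the transition state. The aryl cyclohexyl thiourea should hold the ester carbonyl oxygen and strengthen the polarisation. The forecaster argued that the hexyl chain would work against this by donating electron density into C3. That chain should keep C3-C2 from becoming very short. The forecaster concluded that the gap between the two lengths should stay moderate.

And how high would the barrier be? The forecaster judged that the alkyl substituent would add to the barrier of a simple acrylate with the cyclopentadiene. The thiourea should remove a similar amount or slightly more. To the forecaster these effects would roughly cancel.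

Two things now have to be known: how long the new bonds are at the saddle point, and how high that saddle point lies. A neural network potential named OrbMol v2 yielded the energies and coordinates. The potential mimics ωB97M-V with def2-TZVPD. A small network taught on related steps at the potential's target DFT level corrected geometries and energies alike. The measure is gas-phase electronic energy, from the path's first minimum; at the start of the path the molecules lie together as one complex.

How long is the bond at the hexyl end? The optimised structure has C3-C2 of length 2.08 Å in the transition state, and the guess of 2.12 Å for C3-C2 came out 0.04 Å too long. And the bond at the ester end? The same structure has C6-C7 of length 2.37 Å at the saddle point. The guess of 2.40 Å for C6-C7 proved 0.03 Å too long. Set side by side, C6-C7 at the saddle point, 2.37 Å, is longer than C3-C2, 2.08 Å.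

What do the same two bonds measure in the product? The computation returns C3-C2 of length 1.56 Å at the product end of the path and C6-C7 at 1.58 Å at the path's product end.

How far has each bond changed at the saddle point? GFN2-xTB provided the bond orders, of Wiberg's kind. The transition state shows a bond order of 0.40 for C3-C2 in the transition state and a bond order of 0.24 for C6-C7. For the alkene bond it shows a bond order of 1.43 for C3-C6. Around the cyclopentadiene ring it carries a bond order of 1.42 for C2-C8, a bond order of 1.39 for C8-C1 and a bond order of 1.51 for C1-C7.

What separates the two sides in energy? For the whole step the calculation yields a -23.1 kcal/mol reaction energy, from start to end of the path, the products lying together as one complex. And how high is the saddle point? The calculation finds an 18.1 kcal/mol barrier, and the blind guess of 19.0 kcal/mol for the barrier proved 0.9 kcal/mol too high. Only one starting conformer and arrangement of the partners was followed. A hydrogen bond that is not drawn joins a hydrogen on nitrogen of the aryl cyclohexyl thiourea to a carbonyl oxygen at all three points. Not drawn is a hydrogen bond at all three points, from another hydrogen on nitrogen of the aryl cyclohexyl thiourea to a carbonyl oxygen. The carbonyl group on the alkene lies away from the diene (exo), and the other approach is not told here.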